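The bonds to be made and broken stand in `CCc1cc[c:8]([O:4][C:7](OC)=[S:1])cc1>>CCc1cc[c:8]([S:1][C:7](OC)=[O:4])cc1`: C8-S1 forms and C8-O4 breaks. In the drawn structures, O4-C7 rises to a double bond and C7-S1 drops to a single bond. The ethyl group on the ring and the methoxy group on C7 stay as drawn on both sides. The step drawn here, read from left to right, is a 1,3 shift of an aryl group from oxygen to sulfur in O-aryl thiono compounds. How high is the saddle point between the two structures, and how many correct numbers can carry the name of the barrier? How does that number respond to the kind of energy, and how to the level of theory?

Here the level is ωB97M-V/def2-TZVP//B3LYP-D3(BJ)/def2-SVP in the gas phase, energies are told in electronic energy and a barrier is measured from the reactant at its lowest located minimum, save where something else is named. On this footing the step has a barrier of 46.2 kcal/mol at ωB97M-V/def2-TZVP//B3LYP-D3(BJ)/def2-SVP in the gas phase, in electronic energy, above the reactant at its lowest located minimum. The kinds of energy can now be taken one at a time, starting from this bare electronic energy. With the zero-point term, the step has a barrier of 44.4 kcal/mol at ωB97M-V/def2-TZVP//B3LYP-D3(BJ)/def2-SVP in the gas phase, in electronic energy with zero-point energy, above the reactant at its lowest located minimum. Enthalpy comes next, with a barrier of 44.4 kcal/mol at ωB97M-V/def2-TZVP//B3LYP-D3(BJ)/def2-SVP in the gas phase, in enthalpy, above the reactant at its lowest located minimum. Free energy in the harmonic treatment brings a barrier of 45.5 kcal/mol at ωB97M-V/def2-TZVP//B3LYP-D3(BJ)/def2-SVP in the gas phase, in free energy (harmonic, 1 atm), above the reactant at its lowest located minimum. In the treatment of low modes after Grimme, each vibration's entropy lies between that of a harmonic oscillator and that of a free rotor, the softer vibrations standing closer to the rotor, while zero-point energy and enthalpy stay harmonic. Under that treatment the step has a barrier of 44.7 kcal/mol at ωB97M-V/def2-TZVP//B3LYP-D3(BJ)/def2-SVP in the gas phase, in free energy (low modes after Grimme, 1 atm), above the reactant at its lowest located minimum. For the other standard state, the harmonic treatment gives a barrier of 45.5 kcal/mol at ωB97M-V/def2-TZVP//B3LYP-D3(BJ)/def2-SVP in the gas phase, in free energy (harmonic, 1 M), above the reactant at its lowest located minimum, and the treatment of low modes gives a barrier of 44.7 kcal/mol at ωB97M-V/def2-TZVP//B3LYP-D3(BJ)/def2-SVP in the gas phase, in free energy (low modes after Grimme, 1 M), above the reactant at its lowest located minimum. At the level of the geometries the same changes can be followed. There, at B3LYP-D3(BJ)/def2-SVP in the gas phase, enthalpy in place of electronic energy lowers the barrier, counted from the reactant at its lowest located minimum, by 1.8 kcal/mol. At B3LYP-D3(BJ)/def2-SVP in the gas phase, free energy (harmonic, 1 atm) in place of electronic energy moves the barrier, counted from the reactant at its lowest located minimum, by 0.7 kcal/mol: the two values count as about the same. At B3LYP-D3(BJ)/def2-SVP in the gas phase, free energy (low modes after Grimme, 1 atm) in place of electronic energy lowers the barrier, counted from the reactant at its lowest located minimum, by 1.5 kcal/mol.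

The level of theory is the second thing to vary, with the geometries kept. What does each level make of the same saddle point? With the saddle point and the minima on both sides kept as optimised at B3LYP-D3(BJ)/def2-SVP, the barrier in electronic energy above the reactant at its lowest located minimum in the gas phase comes to 44.5 kcal/mol at B3LYP-D3(BJ)/def2-SVP, 43.4 kcal/mol at B3LYP/6-31G(d), 43.3 kcal/mol at B3LYP-D3(BJ)/6-31G(d), 42.3 kcal/mol at B3LYP-D3(BJ)/def2-TZVP and 46.2 kcal/mol at ωB97M-V/def2-TZVP. How far does each one stand from the level of the geometries? First, from B3LYP-D3(BJ)/def2-SVP to B3LYP/6-31G(d)//B3LYP-D3(BJ)/def2-SVP the barrier, counted from the reactant at its lowest located minimum, falls by 1.1 kcal/mol; both barriers are in electronic energy in the gas phase. Next, from B3LYP-D3(BJ)/def2-SVP to B3LYP-D3(BJ)/6-31G(d)//B3LYP-D3(BJ)/def2-SVP the barrier, counted from the reactant at its lowest located minimum, falls by 1.2 kcal/mol; both barriers are in electronic energy in the gas phase. Finally, from B3LYP-D3(BJ)/def2-SVP to B3LYP-D3(BJ)/def2-TZVP//B3LYP-D3(BJ)/def2-SVP the barrier, counted from the reactant at its lowest located minimum, falls by 2.2 kcal/mol; both barriers are in electronic energy in the gas phase.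

Where does the step lead? The calculation finds a reaction energy of -18.7 kcal/mol at ωB97M-V/def2-TZVP//B3LYP-D3(BJ)/def2-SVP in the gas phase, in electronic energy, between the minima at the two ends of the path. The step shows a reaction energy of -16.7 kcal/mol at B3LYP-D3(BJ)/def2-SVP in the gas phase, in electronic energy, between the minima at the two ends of the path.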